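I begin with the drawing: `CC(C)[C:2]#[N+:7][CH-:8][C:3](C1CC1)=[O:9]>>CC(C)[c:2]1[n:7][cH:8][c:3](C2CC2)[o:9]1`. An isopropyl group sits on C2. C2 is triply bonded to N7, and N7 carries the positive formal charge. N7 is joined to C8, which holds one hydrogen and the negative formal charge. C8 is joined to C3. C3 bears a cyclopropyl group and a double bond to O9. So the chain has C2 at one end and O9 at the other.

As drawn, from left to right, this step is a ring closure of a C-acyl nitrile ylide to an oxazole.

I look at the product, `CC(C)[c:2]1[n:7][cH:8][c:3](C2CC2)[o:9]1`. Its ring has five members. Going round it, I meet C2, N7, C8, C3 and O9. One new bond closes that ring: C2-O9 forms. Nothing breaks as drawn. The rest is a shift of bond orders. C2-N7 goes from a triple bond to a double bond. C3-O9 drops to a single bond. C8-C3 rises to a double bond.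

That leaves me with my questions. How close are C2 and O9 at the saddle point? How far has the new bond come there? What have the three neighbouring bonds done by then? I fix my terms now: the charges are IAO charges and the bond orders are of Wiberg's kind, in the IAO basis, at B3LYP-D3(BJ)/def2-SVP.

I go to the saddle point, a structure with a single imaginary frequency of 123i cm-1. Its geometry has a C2-O9 distance of 2.50 Å at the transition state. For scale, the closed ring has a C2-O9 distance of 1.37 Å at the product end of the path.

Now the bonding across that gap. I find a C2-O9 bond order of 0.17 at the transition state. C2-O9 stands at 10% of its change in bond order. The neighbouring bonds come next, and I take them as a set: a C8-C3 bond order of 1.21, a C2-N7 bond order of 2.19 and a C3-O9 bond order of 1.59.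

Where does that put this point on the path? This is an early transition state.

What do the two closing atoms carry? For C2, I have 0.07 e on C2 at the reactant end of the path and 0.15 e on C2 at the transition state. For O9, I have -0.50 e on O9 at the reactant end of the path and -0.51 e on O9 at the transition state.

Next comes the height of the step, and I settle the convention for it: unless something else is named, barriers are counted from the minimum at the reactant end of the path and given in electronic energy, in the gas phase, at ωB97M-V/def2-TZVP//B3LYP-D3(BJ)/def2-SVP. The calculation places the step at a barrier of 0.6 kcal/mol at ωB97M-V/def2-TZVP//B3LYP-D3(BJ)/def2-SVP in the gas phase, in electronic energy, above the minimum at the reactant end of the path.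

Where does the step end? Once the ring is closed, I arrive at a reaction energy of -45.0 kcal/mol at ωB97M-V/def2-TZVP//B3LYP-D3(BJ)/def2-SVP in the gas phase, in electronic energy, between the minima at the two ends of the path.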